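Start from the groups at the reacting atoms, straight off the drawing: `COc1cccc(-c2ccc[c:7]([N+:2]#[C-:5])c2)c1>>COc1cccc(-c2ccc[c:7]([C:5]#[N:2])c2)c1` has an aromatic ring carbon, C7, carrying a two-atom group made of N2 and C5. The step drawn here, read from left to right, is a rearrangement of an isocyanide to a nitrile.

Left side, the molecule as a whole: a biaryl, two six-membered benzene rings joined by one single bond between ring carbons, with a methoxy group on one ring and the isocyano group on the other. Inside the isocyano group, N2 is the atom bonded to C7. N2 carries the formal plus charge and is triply bonded to C5, a terminal carbon with the formal minus charge.

Right side: a nitrile, an isomer of the left-hand molecule, with the cyano group on that ring. C5 is now the atom bonded to C7, and it is triply bonded to N2, which is terminal. Neither atom has a formal charge here.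

Bond changes, both at C7: C7-C5 forms and C7-N2 breaks.

What else sits at the reacting atoms: C7 has no hydrogen. Its two ring neighbours each bear one hydrogen, and one of them stands between C7 and the ring carbon holding the methoxy-bearing ring, which places that ring meta to C7. N2 and C5 have no substituent beyond what is named above. On its own ring, the methoxy group is meta to the bond joining the two rings.

Reaction energies are differences between the reactant and the product, each at its lowest located minimum; the energies are electronic, in the gas phase; one set of geometries, optimised at B3LYP-D3(BJ)/def2-SVP, serves both levels.

At B3LYP-D3(BJ)/def2-SVP this step's reaction energy is -19.2 kcal/mol; at ωB97M-V/def2-TZVP it is -19.7 kcal/mol, a shift of -0.5 kcal/mol.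

Within the class, over 192 counted steps, shifts run from -0.6 kcal/mol to -0.3 kcal/mol in eight cases of ten, with a median of -0.5 kcal/mol; this step, one of those counted, lies inside that span.

For a further step in this class, the class's rule gives that step's reaction energy at ωB97M-V/def2-TZVP as the one at B3LYP-D3(BJ)/def2-SVP less 0.5 kcal/mol, with a margin of 0.2 kcal/mol, as far as that span reaches from the median; the margin tells how well the one level can stand in for the other in this class, not how accurate either is.

On this step -19.2 kcal/mol less 0.5 kcal/mol gives -19.7 kcal/mol, which is the value computed at ωB97M-V/def2-TZVP to the tenth.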